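`O=[C:7]1[CH2:1][C@@H:4](Cl)[CH2:9]1`

C1-C4 and C9-C7 have to break, and C1-C7 and C4-C9 have to become double bonds: `O=[C:7]1[CH2:1][C@@H:4](Cl)[CH2:9]1>>O=[C:7]=[CH2:1].Cl[CH:4]=[CH2:9]`. As drawn, from left to right, this step is a [2+2] cycloreversion of a cyclobutanone to a ketene and an alkene. The reactant `O=[C:7]1[CH2:1][CH:4](Cl)[CH2:9]1` is a four-membered ring, a cyclobutanone with one chlorine on it. Going round the ring: C7 is the carbonyl carbon, C1 and C9 are the methylene groups on either side of it, and C4, across from C7, carries the chlorine and one hydrogen. The ring comes apart into two separate molecules. One is ketene, `[CH2:1]=[C:7]=O`: C7 still holds its oxygen and now has a double bond on each side, and C1 is the methylene end. The other is chloroethene, `[CH2:9]=[CH:4]Cl`: C4 is now a doubly bonded carbon with the chlorine and one hydrogen, and C9 is the methylene end. Gas phase, electronic energies, barriers from the reactant at its lowest located minimum; the geometries come from B3LYP-D3(BJ)/def2-SVP. This step's barrier reads 55.5 kcal/mol at M06-2X/def2-TZVP and 57.8 kcal/mol at ωB97M-V/def2-TZVP, a move by +2.3 kcal/mol. Of its class 44 steps are computed alike: for them that move has a median of +2.2 kcal/mol, and eight of ten lie between +1.9 kcal/mol and +3.2 kcal/mol: this step lies inside that span. For a next step of this class computed alike, add the class's median to its barrier at M06-2X/def2-TZVP and allow 1.0 kcal/mol either way for the barrier at ωB97M-V/def2-TZVP: it held in eight of ten or more of these steps. 2.3 kcal/mol is this step's miss with nothing added, 0.1 kcal/mol its miss with the median added (55.5 kcal/mol gives 57.7 kcal/mol, against 57.8 kcal/mol at ωB97M-V/def2-TZVP); the second is within the allowance. This step is itself among the 44 steps counted.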